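The bonds that change in `COC[C@@H:4]1[CH2:1][CH:6]=[N:2]1>>COC/[CH:4]=[N:2]/[CH:6]=[CH2:1]` are C1-C4, C1-C6, N2-C4 and C6-N2. C1-C4 breaks. C1-C6 rises to a double bond and N2-C4 rises to a double bond, while C6-N2 drops to a single bond. As drawn, from left to right, this step is a four-electron ring opening of a 1-azetine.

The ring as drawn has four members. A methoxymethyl group is attached to C4, at one end of the bond that breaks. C1, at the other end, is a methylene.

How long does C1-C4 become on the way to the saddle point? The path starts at a C1-C4 distance of 1.56 Å at the reactant end of the path and reaches a C1-C4 distance of 2.09 Å at the transition state.

Does any intermediate stand between the two ends? The path has a single stage.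

A definition comes in here: by bond order is meant the Wiberg bond order in the IAO basis, by charge the IAO charge, at B3LYP-D3(BJ)/def2-SVP. How far has the breaking bond come at the saddle point? The calculation finds C1-C4 with a bond order of 0.60 at the transition state, and C1-C4 has made 42% of its change in bond order. What of the other three bonds? The same structure shows C1-C6 with a bond order of 1.34, N2-C4 with a bond order of 1.30 and C6-N2 with a bond order of 1.60.

Where does this point lie between reactant and product? The transition state is central.

Does charge collect at either end of the breaking bond? The path begins with C1 with a charge of -0.29 e at the reactant end of the path and C4 with a charge of 0.01 e. The saddle point has C1 with a charge of -0.35 e at the transition state and C4 with a charge of 0.03 e.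

How high is the climb to that point? Here barriers are counted from the reactant at its lowest located minimum; unless something else is named they are given in electronic energy, in the gas phase, at ωB97M-V/def2-TZVP//B3LYP-D3(BJ)/def2-SVP. The calculation puts the step at a barrier of 35.0 kcal/mol in electronic energy above the reactant at its lowest located minimum at ωB97M-V/def2-TZVP//B3LYP-D3(BJ)/def2-SVP in the gas phase.

Where does the step end? The open-chain product stands at a reaction energy of -4.4 kcal/mol in electronic energy between the separate, relaxed molecules of the two sides at ωB97M-V/def2-TZVP//B3LYP-D3(BJ)/def2-SVP in the gas phase.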